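Both reactions join a ketene to the same aldehyde, `COC(=O)[CH:3]=[O:1]`. In the fluoro member the ketene is `O=[C:8]=[CH:9]F`, and in the bromo member it is `O=[C:8]=[CH:9]Br`. The central ketene carbon C8 carries the ketene oxygen and is joined by a double bond to C9. C9 carries one hydrogen and the halogen. On the other partner, C3 is the aldehyde carbon: it carries one hydrogen and the ester group, and its double bond goes to O1.

Which bonds have to change? For the fluoro member the whole step is `O=[C:8]=[CH:9]F.COC(=O)[CH:3]=[O:1]>>COC(=O)[C@@H:3]1[C@@H:9](F)[C:8](=O)[O:1]1`. C9-C3 forms and C8-O1 forms. C9-C8 drops to a single bond, and C3-O1 drops to a single bond. The product is drawn with a four-membered ring. The one change between the members, fluorine for bromine, sits on C9 itself, an atom that gains a bond.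

What should this swap of halogens do to the barrier? The forecaster reasoned that the halogen on C9 would carry the difference between the members. It reasoned that fluorine would pull harder through the sigma bonds, and that this pull would make C8 a better target for the incoming oxygen. It expected fluorine to steady the negative charge gathering at C9. Bromine was expected to withdraw less and to stand close against C3 as the carbon-carbon bond closed. The forecaster expected the fluoro member to have the lower barrier, and it guessed a figure for the gap.

The level is ωB97M-V/def2-TZVP//B3LYP-D3(BJ)/def2-SVP in the gas phase and the energies are given in electronic energy, unless something else is named; a barrier is counted from the separated molecules. As for the two barriers, the blind forecast that the fluoro member would have the lower barrier holds: the barrier in electronic energy above the separated molecules at ωB97M-V/def2-TZVP//B3LYP-D3(BJ)/def2-SVP in the gas phase for the fluoro member, 10.9 kcal/mol, is lower than that for the bromo member, 18.0 kcal/mol. Read from the fluoro member to the bromo member, the barrier in electronic energy above the separated molecules at ωB97M-V/def2-TZVP//B3LYP-D3(BJ)/def2-SVP in the gas phase of the bromo member lies 7.1 kcal/mol above that of the fluoro member. The blind forecast of 2.0 kcal/mol for the gap by which the fluoro member would lie below the other, both barriers taken in electronic energy above the separated molecules at ωB97M-V/def2-TZVP//B3LYP-D3(BJ)/def2-SVP in the gas phase, came out 5.1 kcal/mol too small.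

Now the transition states. The halogen stands on C9, the atom at which C9-C3 forms. C8-O1 forms at the neighbouring carbon, C8. How far have these two bonds come in each member? By bond order is meant the Wiberg bond order in the IAO basis, by charge the IAO charge, at B3LYP-D3(BJ)/def2-SVP. The transition state is early in both members. The two members are about the same in the share of its change in bond order that C9-C3 has made, the share of its change in bond order that C8-O1 has made, the charge on C3 and the charge on O1, all at the transition state.

What remains are the two ketene carbons. Beside the halogen, the charge on C9 at the transition state of the fluoro member, -0.01 e, is more positive than that at the transition state of the bromo member, -0.37 e. One atom along, the charge on C8 at the transition state of the fluoro member, 0.43 e, is more negative than that at the transition state of the bromo member, 0.46 e.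

Where does the step end? The reaction energy in electronic energy between the separate, relaxed molecules of the two sides at ωB97M-V/def2-TZVP//B3LYP-D3(BJ)/def2-SVP in the gas phase for the bromo member, -39.0 kcal/mol, is higher than that for the fluoro member, -47.5 kcal/mol.

The method used for the geometries gives a pair of barriers of its own. The barrier in electronic energy above the separated molecules at B3LYP-D3(BJ)/def2-SVP in the gas phase for the fluoro member, 6.1 kcal/mol, is lower than that for the bromo member, 12.8 kcal/mol.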